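Two bonds have to be made in `[CH2:8]=[S+:9][O-:6].O=C/[CH:7]=[CH:3]/c1ccco1>>O=C[C@@H:7]1[O:6][S:9][CH2:8][C@H:3]1c1ccco1`: C8-C3 and O6-C7. As drawn, from left to right, this step is a 1,3-dipolar cycloaddition of a sulfine (a thiocarbonyl oxide) to an alkene. The sulfine has a methylene end, C8, double-bonded to the central sulfur S9, which bears a formal positive charge; the terminal oxygen O6 is singly bonded to S9 and bears a formal negative charge. The alkene partner is an unsaturated aldehyde. Its C7 carries one hydrogen and the formyl group, its C3 carries one hydrogen and a furan ring, attached through the ring carbon next to the furan oxygen, and these two substituents stand trans across the C3-C7 double bond. C8-S9 drops to a single bond, and C3-C7 drops to a single bond. The product is a saturated five-membered ring that runs C7, O6, S9, C8, C3 and carries no formal charges, with S9 bonded to O6 and C8 alone. C8 is a methylene group between S9 and C3 in this ring. C3 and C7 are adjacent stereocentres of the product, with the furan ring on C3 and the formyl group on C7 as substituents outside the ring. The level is B3LYP-D3(BJ)/def2-SVP throughout, and the kind of energy is electronic; the structures are the gas-phase ones throughout, and a solvent model is laid on them in single-point calculations; as its zero a barrier has the separated molecules. The barrier of this step is 13.8 kcal/mol in the gas phase, 15.0 kcal/mol in a conductor-like polarizable continuum model of toluene; the shift with the change of medium is +1.2 kcal/mol. Taking the 492 counted steps of the class together, the same change of medium shifts the barrier by +1.3 kcal/mol in the median, and by +0.7 kcal/mol to +1.9 kcal/mol in eight of ten; this step is one of the counted; it lies within that span. For a further step that belongs to this class, the estimate of the barrier in the conductor-like model of toluene is the value in the gas phase plus 1.3 kcal/mol; the margin that goes with the estimate is 0.6 kcal/mol (so far does the span reach from its median); the margin is on the shift alone, not on how true the continuum model is. This step's barrier by the rule is 13.8 kcal/mol plus 1.3 kcal/mol, which is 15.1 kcal/mol; the calculation in the conductor-like model of toluene gives 15.0 kcal/mol, so that 0.1 kcal/mol lies between the two, inside the margin; the barrier in the gas phase, left as it is, lies 1.2 kcal/mol from the value computed in the conductor-like model of toluene. This step's numbers are for its endo transition state. The def2-SVP basis is too small for the bonds of oxidised sulfur. On the same geometries the more reliable ωB97M-V/def2-TZVP gives this step a gas-phase barrier of 24.0 kcal/mol.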